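`O=[C:2]1[CH2:3][CH:1]=[C:7](C(F)(F)F)[CH2:5][O:8]1>>O=[C:2]=[O:8].FC(F)(F)[C:7]([CH:1]=[CH2:3])=[CH2:5]`

`O=[C:2]1[CH2:3][CH:1]=[C:7](c2ccc(Cl)cc2)[CH2:5][O:8]1>>O=[C:2]=[O:8].Clc1ccc([C:7]([CH:1]=[CH2:3])=[CH2:5])cc1`

The pair shown is made of two reactions of a single class: from left to right as drawn, a retro-hetero-Diels-Alder loss of carbon dioxide from a 3,6-dihydro-2-pyranone to a diene each time.

Same in the trifluoromethyl member and the 4-chlorophenyl member: one ring on the left-hand side, two molecules on the right-hand side. The ring has six atoms, in the order C2, C3, C1, C7, C5, O8, and O8 closes back on C2. C2 carries the carbonyl oxygen, C3 and C5 are methylene carbons, and C1 bears one hydrogen. The right-hand side holds carbon dioxide, built from C2, O8 and the carbonyl oxygen, and an open-chain diene with C3, C1, C7 and C5 in a row. Two bonds break: C3-C2 and C5-O8. C1-C7 drops to a single bond. C3-C1 rises to a double bond. C7-C5 rises to a double bond. O8-C2 rises to a double bond as well. The one group changed is the substituent on C7: trifluoromethyl in one member, 4-chlorophenyl in the other. On the left-hand side it stands on a ring carbon, on the right-hand side on an inner carbon of the diene. On both sides that carbon is C7, itself an atom whose bonds change.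

The reaction energies compared are electronic ones, from the single level B3LYP-D3(BJ)/def2-SVP; structures are not part of the comparison: reactants and products are the gas-phase ones in both media; which member has the lower, that is the more negative, reaction energy is said only for differences above 1.0 kcal/mol; either member's reaction energy is a difference between the separate, relaxed molecules of the two sides: right-hand side less left-hand side.

In the gas phase the reaction energy of the trifluoromethyl member is 2.7 kcal/mol and that of the 4-chlorophenyl member 3.2 kcal/mol, 0.5 kcal/mol from each other: no lower member is named.

The trifluoromethyl member's reaction energy in a conductor-like polarizable continuum model of acetonitrile amounts to 6.2 kcal/mol, the 4-chlorophenyl member's to 7.4 kcal/mol; the difference comes to 1.2 kcal/mol, and the lower value belongs to the trifluoromethyl member.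

Subtracting the trifluoromethyl member's reaction energy from the 4-chlorophenyl member's gives the energy of a formal exchange: the 4-chlorophenyl member's reaction forwards, the trifluoromethyl member's backwards.

The trifluoromethyl member's reaction energy shifts by +3.5 kcal/mol between the gas phase and the conductor-like model of acetonitrile; the 4-chlorophenyl member's shifts by +4.2 kcal/mol; the difference was +0.5 kcal/mol and becomes +1.2 kcal/mol: a change of 0.7 kcal/mol.

In this class, where 300 pairs of 247 reactions are counted, a pair's difference changes by a median of 0.5 kcal/mol, against 3.2 kcal/mol for a reaction energy alone, both as sizes; in eight pairs out of ten the change is 1.0 kcal/mol or less; a lower member can be named in the gas phase in 215 pairs: in the conductor-like model of acetonitrile the same member is lower in 198, the other in 1, and the call is too close in 16; this pair was itself counted.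

Given a further pair from this class, the difference in the conductor-like model of acetonitrile can be put equal to the one in the gas phase, a rule that is off by 1.0 kcal/mol or less eight times out of ten; the lower member stays the lower in 198 of 215 pairs that can be ranked; the 0.5 kcal/mol of a difference compares with 3.2 kcal/mol for a reaction energy on its own: at least double; the counts compare one setting with the other and give no verdict on the continuum model.

In this pair the difference changes by 0.7 kcal/mol, within the rule's 1.0 kcal/mol; the call is too close in the gas phase; in the conductor-like model of acetonitrile the lower reaction energy belongs to the trifluoromethyl member.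

How often such an estimate holds was counted on some computed cases of the class; for further cases it may hold less often.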